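`C/[C:1]([CH3:4])=[C:5](\C)[N-:8][N+:10]#[C:6]c1ccc(C#N)cc1`

Look at what must happen, class: H4-C6 has to form and H4-C4 has to break. Here is the step as drawn: `C/[C:1]([CH3:4])=[C:5](\C)[N-:8][N+:10]#[C:6]c1ccc(C#N)cc1>>C[C:1](=[CH2:4])/[C:5](C)=[N:8]\[N:10]=[CH:6]\c1ccc(C#N)cc1`.

Read the left side with me. What does C1 carry? Two methyl groups, and C4 is one of them, with H4 on it. C1 is double-bonded to C5, and C5 carries a methyl group of its own and N8. N8 has the formal negative charge and is joined to N10, which has the formal positive charge and a triple bond to C6. C6 bears a benzene ring with a cyano group on its far side. Now count along the chain from C4 through C1, C5, N8 and N10 to C6: six atoms. What else differs on the right side? C4-C1 rises to a double bond, C1-C5 drops to a single bond, C5-N8 rises to a double bond, and the triple bond N10-C6 is drawn as a double bond.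

As drawn, from left to right, this step is a [1,6] shift of hydrogen from a methyl group, cis to the dipole on the far carbon of the vinyl group, to the nitrile carbon of an N-vinyl nitrile imine, giving an azine. This shift is one of two rival steps of this nitrile imine, and this calculation does not show it to beat the other, ring closure to a 4H-pyrazole.

The saddle point and the minima on both sides were optimised at B3LYP-D3(BJ)/def2-SVP, and each of the other levels you meet here is a single point on those structures. So what is open? How high is the barrier to this shift at each level, and what does each level do to it, in which direction and by how much? One convention comes ahead of any number: what follows is electronic energy at B3LYP-D3(BJ)/def2-SVP in the gas phase, with each barrier counted from the reactant at its lowest located minimum, wherever nothing else is named.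

Take the shifts in turn. What does the other functional give with the split-valence basis set? With B3LYP-D3(BJ)/def2-SVP as the reference, M06-2X/6-31G(d)//B3LYP-D3(BJ)/def2-SVP gives a barrier, counted from the reactant at its lowest located minimum, that is 1.5 kcal/mol higher, in electronic energy in the gas phase. What does a change of basis set alone do? With B3LYP-D3(BJ)/def2-SVP as the reference, M06-2X/def2-TZVP//B3LYP-D3(BJ)/def2-SVP gives a barrier, counted from the reactant at its lowest located minimum, that is 3.3 kcal/mol higher, in electronic energy in the gas phase. And a different functional on that same basis set? With B3LYP-D3(BJ)/def2-SVP as the reference, ωB97M-V/def2-TZVP//B3LYP-D3(BJ)/def2-SVP moves the barrier, counted from the reactant at its lowest located minimum, by no more than 0.6 kcal/mol, in electronic energy in the gas phase: the two values count as about the same.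

Now for the barriers themselves, in that same order of levels. Keeping the structures of the saddle point and of the minima on both sides as B3LYP-D3(BJ)/def2-SVP gave them, the barrier in electronic energy above the reactant at its lowest located minimum in the gas phase is 24.0 kcal/mol at B3LYP-D3(BJ)/def2-SVP, 25.5 kcal/mol at M06-2X/6-31G(d), 27.3 kcal/mol at M06-2X/def2-TZVP and 23.4 kcal/mol at ωB97M-V/def2-TZVP.

What about the two ends of the step? On the right side, C1 carries a methylene end, C4, and C6 holds the former H4. For the energy between the two ends, you start with a reaction energy that comes to -21.0 kcal/mol between the reactant and the product, each at its lowest located minimum, in electronic energy at B3LYP-D3(BJ)/def2-SVP in the gas phase. Next comes a reaction energy that comes to -25.5 kcal/mol between the reactant and the product, each at its lowest located minimum, in electronic energy at M06-2X/6-31G(d)//B3LYP-D3(BJ)/def2-SVP in the gas phase. The change of basis set brings you to a reaction energy that comes to -24.6 kcal/mol between the reactant and the product, each at its lowest located minimum, in electronic energy at M06-2X/def2-TZVP//B3LYP-D3(BJ)/def2-SVP in the gas phase. The remaining functional gives you a reaction energy that comes to -30.0 kcal/mol between the reactant and the product, each at its lowest located minimum, in electronic energy at ωB97M-V/def2-TZVP//B3LYP-D3(BJ)/def2-SVP in the gas phase.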